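The fluoro member is `C[C:3]1=[C:9](C)[C@@H:7](F)[C:1]1=O>>C[C:3](/[C:9](C)=[CH:7]/F)=[C:1]=O`, and the methyl member is `C[C:3]1=[C:9](C)[C@@H:7](C)[C:1]1=O>>C[C:3](/[C:9](C)=[CH:7]/C)=[C:1]=O`. The two reactions shown share their class: either one, taken from left to right as drawn, is an electrocyclic ring opening of a cyclobutenone to a vinylketene.

A single change separates the two structures: the fluorine atom of the fluoro member is a methyl group in the methyl member. The left-hand side of each member is a cyclobutenone, a four-membered ring that carries a ketone carbonyl. The right-hand side of each is an open-chain vinylketene, with no ring. Between the two sides, the C1-C7 bond is lost. C1-C3 rises to a double bond, which gives the ketene unit. C9-C7 rises to a double bond, which gives the vinyl unit. C3-C9 drops to a single bond. The changed group stands on C7 on each side, so it sits directly on an atom whose bonds change. On the left-hand side, C7 is the ring atom bonded to C1 and C9. On the right-hand side, C7 is the end of the chain, double-bonded to C9.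

Two reaction energies within 1.0 kcal/mol of each other are too close to call; otherwise the more negative one is named as the lower; gas phase and electronic energy are common to the four reaction energies; at neither level is a structure relaxed again: reactants and products stand as optimised at B3LYP-D3(BJ)/def2-SVP; one definition serves both members: right-hand side less left-hand side, taken between the reactant and the product, each at its lowest located minimum. The fluoro member has a reaction energy of 4.1 kcal/mol at M06-2X/def2-TZVP, the methyl member one of 2.5 kcal/mol; the methyl member's reaction energy is the lower of the two, by 1.6 kcal/mol. Taken at ωB97M-V/def2-TZVP, the reaction energy is 6.8 kcal/mol in the fluoro member's case and 5.5 kcal/mol in the methyl member's: a difference of 1.3 kcal/mol, and the methyl member lies lower. Run the methyl member's reaction forwards and the fluoro member's backwards, on paper: the energy of that exchange is the methyl member's reaction energy less the fluoro member's. Between M06-2X/def2-TZVP and ωB97M-V/def2-TZVP the shifts in reaction energy are +2.7 kcal/mol for the fluoro member, +3.0 kcal/mol for the methyl member; the difference between the two changes by 0.3 kcal/mol, from -1.6 kcal/mol to -1.3 kcal/mol. From 307 reactions of this class 350 pairs were formed and counted: the median shift of a reaction energy is 2.4 kcal/mol in size, the median change of a difference 0.3 kcal/mol; eight in ten differences change by 0.6 kcal/mol or less; ranking is possible at M06-2X/def2-TZVP for 247 pairs: at ωB97M-V/def2-TZVP the ranking comes out the same in 229, opposite in none, too close to call in 18; this pair is part of that count. If the pair is a new one of this class, take the difference at ωB97M-V/def2-TZVP to be its value at M06-2X/def2-TZVP: within 0.6 kcal/mol of that value eight times out of ten; of the 247 ranked pairs the ranking survives in 229; one reaction energy alone shifts by 2.4 kcal/mol in the median, at least double the 0.3 kcal/mol of a difference; agreement between the two settings is counted; the accuracy of either level is a separate matter. This pair: a change of 0.3 kcal/mol in the difference, within the 0.6 kcal/mol that covers eight pairs in ten; the ranking is the same both times: the methyl member lies lower at M06-2X/def2-TZVP and at ωB97M-V/def2-TZVP.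

How often such an estimate holds was counted on some computed cases of the class; for further cases it may hold less often.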